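Let us begin with what we can read straight off the board. The first partner is `CC(C)/[CH:2]=[S+:4]/[O-:5]`, a chain of three atoms. C2 carries the isopropyl group and one hydrogen and is double-bonded to S4. S4 bears the formal positive charge, and O5, at the other end of the chain, bears the formal negative charge. The second partner is `CCOC(=O)C[C:6]#[CH:9]`. Its triple bond runs between C9, a bare terminal carbon with one hydrogen, and C6, which carries a methylene group, and that methylene leads on to the ethyl ester.

The two ends of the chain are C2 and O5, and each can reach one end of the triple bond, so a ring of five atoms closes through S4. We can lay the chain on the triple bond in two ways. One is the path we call substituted carbon at oxygen: `CC(C)/[CH:2]=[S+:4]/[O-:5].CCOC(=O)C[C:6]#[CH:9]>>CCOC(=O)C[C:6]1=[CH:9][C@@H:2](C(C)C)[S:4][O:5]1`. Here C2-C9 forms and O5-C6 forms, and the oxygen ends up on the carbon that bears the ester arm. The other is the path we call substituted carbon at carbon: `CC(C)/[CH:2]=[S+:4]/[O-:5].CCOC(=O)C[C:6]#[CH:9]>>CCOC(=O)C[C:6]1=[CH:9][O:5][S:4][C@H:2]1C(C)C`. Here C2-C6 forms and O5-C9 forms, and the carbon with the isopropyl group ends up bonded to the carbon with the ester arm. In each drawn product, C2-S4 drops to a single bond and C6-C9 drops to a double bond.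

What would one expect from the structures alone? The forecaster reasoned that the ester arm would act only weakly on C6 because one saturated carbon would insulate it. The forecaster expected that the outcome would rest on how the substituents meet at the forming bonds. The forecaster reasoned that the substituted carbon at carbon path would push two substituted centres together at C2 and C6. It reasoned that the other path would spread that load by sending the small oxygen to C6 and C2 to the bare C9. The forecaster expected that the substituted carbon at oxygen path would have the lower barrier, and it guessed a size for the gap as well.

Now we turn to the energies. Energies are given in electronic energy at ωB97M-V/def2-TZVP//B3LYP-D3(BJ)/def2-SVP in the gas phase, unless something else is named, and a barrier is counted from the separated molecules. The blind forecast that the substituted carbon at oxygen path would have the lower barrier holds: the barrier in electronic energy above the separated molecules at ωB97M-V/def2-TZVP//B3LYP-D3(BJ)/def2-SVP in the gas phase on the substituted carbon at carbon path, 20.6 kcal/mol, is higher than that on the substituted carbon at oxygen path, 18.9 kcal/mol. On the size of the gap, the blind forecast of 2.5 kcal/mol for the gap by which the substituted carbon at oxygen path would lie below the other, both barriers taken in electronic energy above the separated molecules at ωB97M-V/def2-TZVP//B3LYP-D3(BJ)/def2-SVP in the gas phase, came out 0.8 kcal/mol too large, which counts as a hit. Between the two saddle points, the barrier in electronic energy above the separated molecules at ωB97M-V/def2-TZVP//B3LYP-D3(BJ)/def2-SVP in the gas phase of the substituted carbon at carbon path lies 1.7 kcal/mol above that of the substituted carbon at oxygen path. The substituted carbon at oxygen path is favoured over the substituted carbon at carbon path, of the paths computed.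

Let us now walk up each path and look at what the atoms are doing at the top. We need a yardstick for that: bond orders are Wiberg bond orders in the IAO basis, at B3LYP-D3(BJ)/def2-SVP. Which distances do we find at the top of the substituted carbon at oxygen path? The optimised structure has C2-C9 at 2.11 Å and O5-C6 at 2.31 Å at the transition state of the substituted carbon at oxygen path. How far have these two bonds come? C2-C9 has covered 39% of the way to its product bond order, and O5-C6 has covered 22% of the way to its product bond order. At the transition state of the substituted carbon at oxygen path, C2-C9 is further along than O5-C6.

We put the same two questions to the other path. Its optimised saddle point has C2-C6 at 2.29 Å and O5-C9 at 2.05 Å at the transition state of the substituted carbon at carbon path. C2-C6 has covered 32% of the way to its product bond order, and O5-C9 has covered 30% of the way to its product bond order. C2-C6 and O5-C9 are about equally far along at the transition state of the substituted carbon at carbon path. Looking along the whole of each path, the transition state is early in both paths.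

Now we go to the far end of the two paths, the drawn products. The reaction energy in electronic energy between the separate, relaxed molecules of the two sides at ωB97M-V/def2-TZVP//B3LYP-D3(BJ)/def2-SVP in the gas phase on the substituted carbon at carbon path, -54.3 kcal/mol, is higher than that on the substituted carbon at oxygen path, -56.3 kcal/mol. Finally, for the same pair of paths, the barrier in electronic energy above the separated molecules at B3LYP-D3(BJ)/def2-SVP in the gas phase on the substituted carbon at oxygen path, 7.2 kcal/mol, is lower than that on the substituted carbon at carbon path, 9.6 kcal/mol.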